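Look at the reactant and read off what sits on each atom that will react: `C=[CH:3][C@H:5](C)[C:8](O)(O)[CH:7]=O`. C8 carries two hydroxyl groups. It is bonded to C7, the carbon of the formyl group, and to C5. C5 is the stereocentre, with a methyl group and a hydrogen on it, and its remaining bond goes to C3. C3 is the inner carbon of a vinyl group, so it is doubly bonded to a terminal methylene carbon that has no label. What do you notice about the chain? The four labelled carbons run C3, C5, C8, C7 in a row, and the two ends of that row, C3 and C7, are not bonded to each other in the reactant.

Now write the reaction out: `C=[CH:3][C@H:5](C)[C:8](O)(O)[CH:7]=O>>C[CH:5]=[C:8](O)O.C=[CH:3][CH:7]=O`. Compare the two sides and you can name the bonds that change. C7-C3 forms, joining the formyl carbon to the vinyl carbon. C8-C7 breaks. C5-C3 breaks. C8-C5 gains double-bond character. One molecule on the left gives two on the right: `C[CH:5]=[C:8](O)O`, which keeps the two hydroxyl groups and the methyl group, and `C=[CH:3][CH:7]=O`, which holds the vinyl group and the formyl group. So two bonds break and one forms. The reacting atoms C3, C5, C8 and C7 form a ring of four atoms in the transition state.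

What would you expect from these structures alone? The forecaster reasoned that the two hydroxyl groups should let C8 bear unpaired or positive character. It concluded that loss of the formyl group from C8 would be the easiest event to start with. It judged attachment of C7 to an internal alkene carbon in a four-centre arrangement to be costly, so that bond should form last. The forecaster pictured C8-C7 stretching first and C5-C3 following; C7-C3 would close only once the fragment carrying the hydroxyl groups had largely separated. Such a path would pass a region of diradical or loosely bound character, which the forecaster counted as two stages. The forecaster reasoned that bond-making would come late at the saddle, so the transition state should sit late. The forecaster thought that a four-centre array would get poor help from orbital overlap, and that the hydroxyl groups should soften the cost somewhat.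

Now walk the path itself. What follows is electronic energy at B3LYP-D3(BJ)/def2-SVP in the gas phase wherever nothing else is named, with each barrier counted from the minimum at the reactant end of the path. The bond orders are of Wiberg's kind, in the IAO basis. The percentages you will meet count along the stretch of the path in which the bonds change, and that stretch is not the whole path. Begin with the gap between C7 and C3 and the two bonds that are to break: at 2% of the stretch of the path in which the bonds change the electronic energy at B3LYP-D3(BJ)/def2-SVP in the gas phase is 29.5 kcal/mol above the minimum at the reactant end of the path, with C7-C3 at 2.15 Å (bond order 0.11), C8-C7 at 1.53 Å (0.91), C5-C3 at 1.59 Å (0.95).

How high does the climb go? The calculation finds a barrier in electronic energy above the minimum at the reactant end of the path at B3LYP-D3(BJ)/def2-SVP in the gas phase that comes to 72.5 kcal/mol. Beside it stands a barrier in electronic energy above the minimum at the reactant end of the path at ωB97M-V/def2-TZVP//B3LYP-D3(BJ)/def2-SVP in the gas phase that comes to 78.0 kcal/mol. The blind forecast of 52.0 kcal/mol for the barrier in electronic energy above the minimum at the reactant end of the path at B3LYP-D3(BJ)/def2-SVP in the gas phase was 20.5 kcal/mol too low. Where along the stretch does the top lie? The transition state lies at 46% of the stretch of the path in which the bonds change. The blind forecast that the transition state would be late does not hold: judged by how far the bond changes have come, the transition state is central.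

Step on along the path and look again at the same atoms: at 50% of the stretch of the path in which the bonds change the electronic energy at B3LYP-D3(BJ)/def2-SVP in the gas phase is 72.1 kcal/mol above the minimum at the reactant end of the path, with C7-C3 at 1.60 Å (bond order 0.83), C8-C7 at 1.67 Å (0.69), C5-C3 at 2.00 Å (0.39). At 50% of that stretch the path is not yet at its end: the energy there lies 61.8 kcal/mol above the minimum at the product end of the path. The step comes with a reaction energy in electronic energy between the minima at the two ends of the path at B3LYP-D3(BJ)/def2-SVP in the gas phase that comes to 10.3 kcal/mol.

Do the bonds change together or one after the other? For the bond that forms, C7-C3 reaches half of its change at 32% of the stretch of the path in which the bonds change. For the two that break, C5-C3 reaches half of its change at 43% of that stretch, and C8-C7 reaches half of its change at 62% of that stretch. Along the path C5-C3 changes before C8-C7. The blind forecast that C5-C3 would follow C8-C7 does not hold. Turning to the sequence of the bonds: the blind forecast that C8-C7 would change before C7-C3 along the path does not hold: along the path C8-C7 lags behind C7-C3. And at the saddle point itself? C7-C3 is further along than C8-C7 at the transition state, and C5-C3 is further along than C8-C7 at the transition state. As for the shape of the path, the blind forecast that the path would run in two stages does not hold: the path runs in one stage.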